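In `C[C:3](C)(C)[O:5][C@H:6](C)[NH:9]N>>C[C:3](C)(C)[NH:9]N.C[CH:6]=[O:5]`, three methyl groups sit on C3, a methyl group and a hydrogen on C6, and a hydrogen and a terminal amino group on N9. The bonds that change in this step: a carbon-nitrogen bond forms, a carbon-nitrogen bond breaks, a carbon-oxygen bond breaks and a carbon-oxygen single bond becomes a double bond; the members of its class, steps that start from one molecule, drawn from two public data sets and recomputed here, share this pattern. The class takes in which changing bonds share an atom and leaves out all else in a structure; in size the members go up to 10 non-hydrogen atoms. The reactant `C[C@H:6]([NH:9]N)[O:5][C:3](C)(C)C` is one open-chain molecule in which C6 is a stereocentre carrying two heteroatoms: O5 of a tert-butyl ether linkage and N9 of a hydrazine unit. O5 bridges C3 and C6 and bears no hydrogen. N9 is the inner nitrogen of the hydrazine unit, joined to C6 and to the terminal amino group. C3-O5 breaks and C3-N9 forms, which hands the tert-butyl group from O5 to N9. C6-N9 breaks, and C6-O5 rises to a double bond. At the saddle point, C3, O5, C6 and N9 form a ring of four atoms. Two molecules result: `C[C:3](C)(C)[NH:9]N`, tert-butylhydrazine, in which N9 now bears C3, and `C[CH:6]=[O:5]`, acetaldehyde, in which C6 now bears a hydrogen, a methyl group and a doubly bonded O5. Gas phase, electronic energies, barriers from the minimum at the reactant end of the path; the geometries come from B3LYP-D3(BJ)/def2-SVP. The barrier of this step: 64.7 kcal/mol at B3LYP/def2-SVP; 63.0 kcal/mol at B3LYP-D3(BJ)/def2-SVP; the move, -1.7 kcal/mol. Of its class 128 steps are computed alike: for them that move has a median of -0.9 kcal/mol, and eight of ten lie between -2.0 kcal/mol and -0.4 kcal/mol: this step lies inside that span. Between B3LYP/def2-SVP and B3LYP-D3(BJ)/def2-SVP the class moves by -0.9 kcal/mol in the median, less than the scatter around it: what counts on a next step of this class computed alike is the allowance, 1.1 kcal/mol around the barrier at B3LYP/def2-SVP with the median added: it held in eight of ten or more of these steps. If nothing is added, this step's barrier at B3LYP/def2-SVP is 1.7 kcal/mol off the one at B3LYP-D3(BJ)/def2-SVP; the sum with the median, 63.8 kcal/mol, is 0.8 kcal/mol off, within the allowance. The 128 steps counted include this step.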